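`CC[N:3]=[N+:5]=[N-:4].COC[C:7](C)=[CH2:8]`

Five atoms make up the ring in which the bonds change: N3, N5, N4, C7 and C8. The reaction as drawn is `CC[N:3]=[N+:5]=[N-:4].COC[C:7](C)=[CH2:8]>>CC[N:3]1[N:5]=[N:4][C@:7](C)(COC)[CH2:8]1`. As drawn, from left to right, this step is a 1,3-dipolar cycloaddition of an azide to an alkene.

The azide carries an ethyl group on N3, a formal positive charge on the central atom N5 and a formal negative charge on the terminal atom N4. The alkene has a methylene end, C8, and an inner carbon, C7, which bears a methyl group and a methoxymethyl group. Two bonds form, N3-C8 and N4-C7. C8-C7 drops to a single bond, and N3-N5 drops to a single bond as well. The drawing joins N5 to N4 by a double bond on both sides of the arrow. The molecule drawn on the right is a neutral five-membered ring of three nitrogen atoms and two carbon atoms, with the ethyl group on N3 and the methyl and methoxymethyl groups both on C7. C8 is the methylene group of that ring, and it stands between N3 and C7. N4 is bonded to C7 and to N5, and no formal charge remains on either nitrogen.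

Along the path that follows, unless the sentence names something else, read every energy as electronic energy at B3LYP-D3(BJ)/def2-SVP in the gas phase and every barrier as measured from the complex of the two partners. The charges are IAO charges and the bond orders are of Wiberg's kind, in the IAO basis. The path has a single stage.

The atoms to look at are N3 with C8 and N4 with C7. In the calculation, at 1% of the stretch of the path in which the bonds change, the electronic energy at B3LYP-D3(BJ)/def2-SVP in the gas phase is 9.8 kcal/mol above the complex of the two partners, with N3-C8 at 2.54 Å (bond order 0.06), N4-C7 at 2.62 Å (0.05).

Where does the transition state lie? The transition state is reached at 43% of the stretch of the path in which the bonds change. How high is the climb to it? The calculation gives a barrier of 18.7 kcal/mol above the complex of the two partners, in electronic energy at B3LYP-D3(BJ)/def2-SVP in the gas phase. The same saddle point comes out with a barrier of 23.5 kcal/mol above the complex of the two partners, in electronic energy at ωB97M-V/def2-TZVP//B3LYP-D3(BJ)/def2-SVP in the gas phase. By bond order, how far have the two forming bonds come at the transition state? The two forming bonds have made 34% of their change in bond order at the transition state, on average: by that measure (under 40% early, over 60% late) it is early; where it lies on the way, in per cent of the stretch, is another measure.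

Attention returns to the atoms N3, C8, N4 and C7. The calculation finds that at 43% of the stretch of the path in which the bonds change, the electronic energy at B3LYP-D3(BJ)/def2-SVP in the gas phase is 18.7 kcal/mol above the complex of the two partners, with N3-C8 at 2.15 Å (bond order 0.33), N4-C7 at 2.18 Å (0.32). At 43% of that stretch the path is not yet at its end: the energy there lies 42.1 kcal/mol above the minimum at the product end of the path. The computed path has a reaction energy of -23.4 kcal/mol between the minima at the two ends of the path, in electronic energy at B3LYP-D3(BJ)/def2-SVP in the gas phase.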